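`COC(=O)c1ccc([C@@H:6]2[CH:1]=[CH:9][CH2:7][S@:5](=O)[O:8]2)cc1`

A benzene ring carrying a methyl ester group para to its other link sits on C6, the carbon bonded to O8, in the reaction as drawn: `COC(=O)c1ccc([C@@H:6]2[CH:1]=[CH:9][CH2:7][S@:5](=O)[O:8]2)cc1>>COC(=O)c1ccc(/[CH:6]=[CH:1]\[CH:9]=[CH2:7])cc1.O=[S:5]=[O:8]`. As drawn, from left to right, this step is a retro-hetero-Diels-Alder loss of sulfur dioxide from a sultine to a diene.

What stands on the left side? One molecule, `COC(=O)c1ccc([C@@H:6]2[CH:1]=[CH:9][CH2:7][S@:5](=O)[O:8]2)cc1`, with a six-membered ring of C6, C1, C9, C7, S5 and O8. C6 carries the benzene ring and one hydrogen. C1 and C9, each with one hydrogen, are joined by the ring's double bond. C7 is a methylene group between C9 and S5. S5 carries a doubly bonded oxygen outside the ring, beside its single bond to O8. C6 and S5 are both drawn as stereocentres.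

What stands on the right side? Two molecules. The open chain `COC(=O)c1ccc(/[CH:6]=[CH:1]\[CH:9]=[CH2:7])cc1` runs from the benzene ring on C6 through C1 and C9 to C7, a methylene end. The benzene ring and C9 are drawn cis across the C6-C1 double bond. The second molecule, `O=[S:5]=[O:8]`, is sulfur dioxide, with S5 bonded to O8 and to the oxygen that lay outside the ring.

Which bonds are gone? Two bonds break: C7-S5 and C6-O8.

Which bonds are new? Between atoms already joined on the left, C7-C9 rises to a double bond, C1-C6 rises to a double bond, and S5-O8 rises to a double bond. C9-C1 drops to a single bond.

All energies are electronic energies in the gas phase; each reaction energy is taken between the separate, relaxed molecules of the two sides; the two levels differ in how the energy is computed, not in the structures: the geometries are those of B3LYP-D3(BJ)/def2-SVP. For this step the calculation gives a reaction energy of 4.9 kcal/mol at B3LYP/def2-SVP and of 12.6 kcal/mol at B3LYP-D3(BJ)/def2-SVP: the reaction energy shifts by +7.7 kcal/mol. Over 326 counted steps of this class, the same change of level shifts the reaction energy by +7.7 kcal/mol in the median, by +6.0 kcal/mol to +8.9 kcal/mol in eight of ten; this step, one of those counted, lies inside that span. For a further step of this class, add 7.7 kcal/mol to the value at B3LYP/def2-SVP, and the result estimates that step's reaction energy at B3LYP-D3(BJ)/def2-SVP, usually to within 1.7 kcal/mol, that span's farthest reach from its median; that margin is on the change of level alone. Worked on this step, 4.9 kcal/mol plus 7.7 kcal/mol makes 12.6 kcal/mol: the value at B3LYP-D3(BJ)/def2-SVP, to the tenth.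

How often such an estimate holds was counted on some computed cases of the class; for further cases it may hold less often.

Oxidised sulfur needs a larger basis than def2-SVP. B3LYP-D3(BJ)/def2-SVP puts this step's reaction energy too high: on the same geometries ωB97M-V/def2-TZVP gives +7.3 kcal/mol.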